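What sits on the reacting atoms? The drawing has to answer that: `c12nc(/C=C/C(O[C@@H]3[C@@H]4[C:7](=[CH2:1])C(=O)[C@@]53C(=O)OC[C@]3(C=CCC([C@H]3C=O)(C)C)[C@@H]5CC4)=O)ccc1cccc2.[C:4](C)(C)C>>O=C1[C@@]23[C@@H]([C@H]([C:7]1[CH2:1][C:4](C)(C)C)CC[C@H]3[C@]1(COC2=O)C=CCC([C@H]1C=O)(C)C)OC(=O)/C=C/c1ccc2ccccc2n1`. C1 is a methylene carbon, with two hydrogens, double-bonded to C7. C7 also bears a ketone carbonyl group and a ring carbon with one hydrogen. C4 is the central carbon of the tert-butyl radical and carries three methyl groups. What has to change? The bond C1-C4 forms, and C1-C7 becomes a single bond. In the product, C7 carries the unpaired electron.

The change drawn is an addition of a carbon radical to the methylene carbon of an alkene that bears a carbonyl group.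

What may one expect from these groups, and on what grounds? The forecaster reasoned that the tert-butyl radical would act as a nucleophilic carbon centre. It reasoned that conjugation with the ketone would give the alkene a low-lying acceptor orbital. The forecaster argued that a sigma bond replacing a pi bond should make the step exergonic, and that a stabilised radical should help too. The forecaster concluded that the transition state should be early, with a long forming bond. For the barrier, the forecaster reasoned that the loss of weak binding between the partners should add to the electronic part. It judged that stiffening modes should add a positive free energy correction.

None of this is worth much until the geometry is known, so how long is the new bond at the saddle point? The optimised structure shows C1-C4 measuring 2.42 Å at the transition state, against C1-C4 measuring 1.56 Å at the path's end.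

The blind forecast of 2.32 Å for C1-C4 at the transition state turned out 0.10 Å too short.

And what of the double bond that has to open? The two alkene carbons show C1-C7 measuring 1.32 Å at the start of the path, then C1-C7 measuring 1.34 Å in the transition state, then C1-C7 measuring 1.48 Å in the path's last minimum.

An energy means little until its terms are fixed: the zero is the two partners' complex, in gas-phase free energy (Grimme's treatment of low modes, at 298 K and 1 atm).

OrbMol v2 (a neural network potential) yielded the coordinates and energies.

How high, then, is the climb? The calculation arrives at a barrier that comes to 2.1 kcal/mol. One arrangement and conformer of the partners was followed, and a lower one may exist.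

The blind guess of 7.0 kcal/mol for the barrier lay 4.9 kcal/mol too high.

One thing remains to be asked: where does the step end? The two minima differ by a -25.7 kcal/mol reaction energy between the path's two minima. The potential was built to copy ωB97M-V/def2-TZVPD.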